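Start with the groups on and next to the reacting atoms, as drawn: `Cl[C:1](=[CH2:6])[CH:5]=[O:9].C1CO[CH:7]=[CH:8]C1>>Cl[C:1]1=[CH:5][O:9][C@@H:7]2OCCC[C@@H:8]2[CH2:6]1`. As drawn, from left to right, this step is a hetero-Diels-Alder reaction of a heterodiene with an alkene. In `[CH2:6]=[C:1](Cl)[CH:5]=[O:9]` chlorine sits on C1, which carries the terminal methylene carbon C6 by a double bond and is joined by a single bond to the aldehyde carbon C5, whose oxygen is O9. In `[CH:8]1=[CH:7]OCCC1`, a six-membered ring, the double bond lies between C7 and C8; C7 carries the ring oxygen and one hydrogen, and C8 carries a ring methylene and one hydrogen. Two bonds form. C6-C8 forms and links the methylene end of the heterodiene to the alkene. O9-C7 forms and links the aldehyde oxygen to the carbon beside the ring oxygen. C8-C7, C6-C1 and C5-O9 each drop to a single bond, and C1-C5 rises to a double bond. At the saddle point the reacting atoms form a ring of six atoms, and the shape is exo. New in `Cl[C:1]1=[CH:5][O:9][C@@H:7]2OCCC[C@@H:8]2[CH2:6]1` is a six-membered ring of C1, C5, O9, C7, C8 and C6, fused to the old ring along C8-C7; C7 now bears two oxygens, and C8 bears C6. Measured from the separated molecules, the two barriers share one level, B3LYP-D3(BJ)/def2-SVP in the gas phase, which also gave geometries and harmonic frequencies; in this class two molecules meet at the saddle point. To the electronic barrier is added the change in zero-point energy, the energy that a molecule's vibrations keep even at absolute zero. This step's barrier is 14.4 kcal/mol in electronic energy and 16.3 kcal/mol with zero-point energy: a correction of +1.9 kcal/mol. 153 steps of the class are counted: their median correction is +1.7 kcal/mol, and four of five run from +1.4 kcal/mol to +2.0 kcal/mol; this step's correction lies inside that range. An estimate for a further step of the class: its electronic barrier and 1.7 kcal/mol on top, give or take 0.3 kcal/mol; at least four counted steps in five bear that out. Applied here the rule yields 16.1 kcal/mol, the calculation 16.3 kcal/mol; that leaves 0.2 kcal/mol, which is inside the margin.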